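The fluoro member: `CC[N+:7](=[CH2:1])[O-:3].FC[C:4]#[CH:9]>>CC[N:7]1[CH2:1][CH:9]=[C:4](CF)[O:3]1`. The ethoxy member: `CC[N+:7](=[CH2:1])[O-:3].CCOC[C:4]#[CH:9]>>CCOC[C:4]1=[CH:9][CH2:1][N:7](CC)[O:3]1`.

One class holds both reactions shown: taken from left to right as drawn, either one is a 1,3-dipolar cycloaddition of a nitrone to an alkyne.

Same in both: the nitrone on the left-hand side, with its methylene end C1 double-bonded to N7, which carries an ethyl group and the plus charge, and O3 on N7 with the minus charge. Its partner each time is a terminal alkyne: triple bond C9-C4, hydrogen on C9, a substituted methylene carbon on C4. Right-hand side, for each member: one neutral molecule, built on a ring of five atoms that runs N7, C1, C9, C4, O3 and back to N7. New bonds, the same in the fluoro member and the ethoxy member: C1-C9 and O3-C4. No bond is lost outright as drawn. C1-N7 drops to a single bond, and C9-C4, triple on the left, is double on the right. The charges on N7 and O3 are gone on the right.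

Now the one changed group: a fluorine atom in the fluoro member, an ethoxy group, attached through its oxygen, in the ethoxy member. On both sides it stands on the methylene carbon bonded to C4. None of that carbon's bonds change, so the group is neither on a reacting atom nor next to one: it is further off, two bonds away from C4.

The four numbers rest on the structures optimised in the gas phase; what is compared throughout is the electronic reaction energy at B3LYP-D3(BJ)/def2-SVP; either member's reaction energy is a difference between the separate, relaxed molecules of the two sides: right-hand side less left-hand side; reaction energies are ranked with their signs, the more negative being the lower, and not ranked at 1.0 kcal/mol or less apart.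

In the gas phase, -52.6 kcal/mol is computed as the reaction energy of the fluoro member, -51.5 kcal/mol as that of the ethoxy member, so that the fluoro member lies 1.1 kcal/mol lower.

The fluoro member's reaction energy in a conductor-like polarizable continuum model of acetonitrile amounts to -47.0 kcal/mol, the ethoxy member's to -46.3 kcal/mol; with a difference of 0.7 kcal/mol no lower member is named.

The difference, the ethoxy member's reaction energy less the fluoro member's, is what a formal exchange would cost or give: the ethoxy member's reaction forwards together with the fluoro member's backwards.

The step from the gas phase to the conductor-like model of acetonitrile changes the reaction energy of the fluoro member by +5.6 kcal/mol and that of the ethoxy member by +5.2 kcal/mol: the difference goes from +1.1 kcal/mol to +0.7 kcal/mol, a change of 0.4 kcal/mol.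

In this class, where 301 pairs of 307 reactions are counted, the median sizes are 5.4 kcal/mol for the shift of a reaction energy and 0.4 kcal/mol for the change of a difference; in eight pairs out of ten the change stays at 1.0 kcal/mol or less; for the 193 pairs that can be ranked in the gas phase, the ranking in the conductor-like model of acetonitrile is the same in 174, reversed in none and too close to call in 19; this pair is part of that count.

If a further pair from the class is to be judged, take the difference in the conductor-like model of acetonitrile to be its value in the gas phase: within 1.0 kcal/mol of that value eight times out of ten; of the 193 ranked pairs the ranking survives in 174; single reaction energies are shifted at least twice as much, 5.4 kcal/mol against 0.4 kcal/mol in the median; whether the continuum model is right in itself, these counts do not say.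

The rule, applied to this pair, misses by 0.4 kcal/mol, within the 1.0 kcal/mol allowed; the fluoro member lies lower in the gas phase, while in the conductor-like model of acetonitrile no lower member can be named.

How often such an estimate holds was counted on some computed cases of the class; for further cases it may hold less often.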